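The forecaster thought at once of a ring contraction that should cost a great deal. You have the reactant `C=C1O[CH2:3][C:5](=O)[NH:4][C:7]1=O`, a ring of six atoms, and on the other side two molecules, `C=C1O[CH2:3][C:7]1=O` and `O=[C:5]=[NH:4]`. What has to change between the two drawings? C3-C5 breaks, N4-C7 breaks, and C3-C7 forms, which leaves a ring of four atoms. The reacting atoms C3, C5, N4 and C7 themselves make a ring of four at the saddle point.

How did the forecaster get to a barrier? The forecaster reasoned that the reactant is an unstrained, delocalised cyclic imide, and it reasoned that the product ring would be a tight one. It thought that two strong sigma bonds would have to be given up, and it thought that one of them should carry some double-bond character from the amide. The forecaster held that the carbonyl on C5 and the lone pair on nitrogen would help by turning smoothly into the cumulene. In the forecaster's view this help should count for less than the cost of the small ring. The barrier was therefore expected to be high.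

And the geometry? The forecaster argued that C3-C5 should be the most stretched bond, since the methylene carbon would have to reach over toward C7. It thought that N4-C7 would be stretched somewhat less, since its amide character should hold it. Both bonds were expected to be substantially broken, and the forecaster concluded that the saddle point should look like the products.

Now set the calculated saddle point beside the drawings. The calculation gives 2.08 Å for C3-C7 and 2.14 Å for C3-C5 and 2.04 Å for N4-C7 at the transition state. For what comes next you need a convention: charges are IAO charges and bond orders are Wiberg bond orders in the IAO basis, at B3LYP-D3(BJ)/def2-SVP on the data set's geometries. The two breaking bonds show a bond order of 0.30 for C3-C5 at the transition state and a bond order of 0.29 for N4-C7, and the new bond shows a bond order of 0.37 for C3-C7. How far has each come? On the breaking bonds, C3-C5 has made 68% of its change in bond order, and N4-C7 has made 74% of its change in bond order. On the forming bond, C3-C7 has made 39% of its change in bond order. The bond inside the leaving fragment shows a bond order of 1.59 for N4-C5.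

How high is it? A word on the energies before you hear one: what follows is electronic energy at B3LYP-D3/TZVP in the gas phase wherever nothing else is named, with each barrier counted from the reactant as the data set optimised it on its own. The energies are the RGD1 data set's own, at B3LYP-D3/TZVP; the set assigned the saddle point to this reaction with a trained classifier and reports no path followed from it at a DFT level; bond orders and charges are ours, at B3LYP-D3(BJ)/def2-SVP on the data set's geometries. The calculation gives a barrier of 92.3 kcal/mol in electronic energy at B3LYP-D3/TZVP in the gas phase (above the reactant as the data set optimised it on its own). Between the two sides it gives a reaction energy of 40.0 kcal/mol in electronic energy at B3LYP-D3/TZVP in the gas phase (between the molecules of the two sides, each as the data set optimised it on its own). For the way back it gives a reverse barrier of 52.3 kcal/mol in electronic energy at B3LYP-D3/TZVP in the gas phase (above the separate products, each as the data set optimised it on its own).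

Now take the guesses one at a time. On the height: the blind forecast of 62.0 kcal/mol for the barrier in electronic energy at B3LYP-D3/TZVP in the gas phase (above the reactant as the data set optimised it on its own) came out 30.3 kcal/mol too low. On the carbon-carbon bond that breaks: the blind forecast of 2.15 Å for C3-C5 at the transition state came out 0.01 Å too long, which counts as a hit. On the nitrogen-carbon bond: the forecast of 1.95 Å for N4-C7 came out 0.09 Å too short, which counts as a hit. On where the saddle point stands: the blind forecast that the transition state would be late holds: this is a late transition state.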